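`c12c(cc(cc2)Cl)[nH]c(n(c1=O)O[CH:8]CCO)=O.COC(=O)[CH:9]=[CH2:5]`

Two bonds concern you here, C8-C5 and C5-C9; read them in the reaction as drawn: `c12c(cc(cc2)Cl)[nH]c(n(c1=O)O[CH:8]CCO)=O.COC(=O)[CH:9]=[CH2:5]>>OCC[C@@H:8]([CH2:5][CH:9]C(=O)OC)On1c(=O)c2ccc(Cl)cc2[nH]c1=O`. C8-C5 forms: on the left these two carbons belong to different molecules, on the right they are joined. C5-C9, the double bond of the methyl acrylate, becomes single. In kind, the step is an addition of a carbon radical to an alkene with an acceptor group.

What sits on the reacting atoms? C8 carries one hydrogen, a two-carbon chain ending in a hydroxyl group, and an oxygen joined to a ring nitrogen of the substrate. C5 is the methylene end of the alkene. C9 carries the ester group, and on the right the radical centre stands at C9.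

Two questions are open. How far apart are C8 and C5 at the saddle? And how long is C5-C9 there? The computed structure has C8-C5 of length 2.34 Å at the saddle point, with C5-C9 measuring 1.35 Å at the transition state. For the double bond on the left you have a C5-C9 distance of 1.32 Å in the path's first minimum. The new bond and its neighbour show a C8-C5 length of 1.54 Å at the path's product end, with C5-C9 of length 1.48 Å at the product end.

Now, how high does the barrier lie, and where does the step finish? Both energies and geometries stem from OrbMol v2, which is a neural network potential. For the energies, the scale is gas-phase free energy (Grimme's treatment of low modes, 1 atm and 298 K), from the complex of both partners. The step costs a barrier of 9.0 kcal/mol. Beyond the transition state you reach a reaction energy that comes to -20.0 kcal/mol from start to end of the path. The start is one located arrangement of the partners, in one conformer, which need not be the lowest. The potential approximates ωB97M-V/def2-TZVPD.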